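`CC(C)C[C+]([CH:7]=[CH2:4])[CH:3]=[CH2:8]>>CC(C)CC1=[CH:3][CH2:8][CH2:4][CH+:7]1`

`c1cc([C+]([CH:7]=[CH2:4])[CH:3]=[CH2:8])co1>>c1cc(C2=[CH:3][CH2:8][CH2:4][CH+:7]2)co1`

Read from left to right, both reactions drawn here are of one class: each is a 4 pi electrocyclic ring closure of a pentadienyl cation.

The single change between the two structures is the group on the central carbon: in the isobutyl member it is an isobutyl group, bound through its methylene carbon, and in the 3-furyl member it is a 3-furyl group, a furan ring bound through one of its ring carbons. The rest of the two reactants is drawn alike. Each is an open chain of five carbons whose central carbon bears the formal positive charge and carries two vinyl arms, one made of C7 and C4, the other of C3 and C8. C4 and C8 are the terminal methylene carbons. In both reactions C4-C8 forms and closes the ring. C4-C7 drops to a single bond, and so does C3-C8. No bond breaks as drawn. The central carbon that carries the changed group is next to C3 and C7 and two bonds away from C4 and C8, the atoms that gain the new bond. Each product is a five-membered ring cation, made of the central carbon, C3, C8, C4 and C7. It is drawn with a double bond from the central carbon to C3 and the formal positive charge on C7, and the group stays on the ring carbon between C3 and C7.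

The zero of both barriers is the reactant at its lowest located minimum; two barriers that lie 1.0 kcal/mol or less apart count as too close to call; both media use one set of geometries, optimised in the gas phase; the kind of energy and the level stay the same throughout: electronic energy, at B3LYP-D3(BJ)/def2-SVP.

The barriers in the gas phase are 11.3 kcal/mol for the isobutyl member and 16.1 kcal/mol for the 3-furyl member; the gap is 4.8 kcal/mol, and the lower barrier is the isobutyl member's.

In a conductor-like polarizable continuum model of acetonitrile one finds a barrier of 9.1 kcal/mol for the isobutyl member and of 12.5 kcal/mol for the 3-furyl member; the isobutyl member's is the lower by 3.4 kcal/mol.

The change from the gas phase to the conductor-like model of acetonitrile moves the isobutyl member's barrier by -2.2 kcal/mol and the 3-furyl member's by -3.6 kcal/mol; taken as the 3-furyl member's barrier less the isobutyl member's, the gap is +4.8 kcal/mol in the gas phase and +3.4 kcal/mol in the conductor-like model of acetonitrile, a move of 1.4 kcal/mol.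

For the 48 pairs counted in this class, which 35 reactions make up, the median size of a barrier's move is 2.8 kcal/mol, that of a gap's move 1.4 kcal/mol; 2.2 kcal/mol or less is the move of eight gaps in ten; of the 43 pairs whose gap is called in the gas phase, the order in the conductor-like model of acetonitrile is the same in 38, the reverse in none and too close to call in 5; this pair is among those counted.

Should a further pair of this class come up, the gap in the conductor-like model of acetonitrile is estimated as the gap in the gas phase, plus or minus 2.2 kcal/mol in eight cases of ten; a single barrier is another matter: its median move, 2.8 kcal/mol, is at least twice the gap's, 1.4 kcal/mol; the 2.2 kcal/mol comes from the spread of the gaps' moves and says nothing of the error of the continuum model.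

Worked on this pair: a move of 1.4 kcal/mol, within the allowance of 2.2 kcal/mol; and the order stands: the lower barrier is the isobutyl member's in the gas phase and in the conductor-like model of acetonitrile.

How often such an estimate holds was counted on some computed cases of the class; for further cases it may hold less often.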